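`C[N:5](C)[CH3:7].N=[C:8]=[C:1]=N`

Let us begin with what sits around the reacting atoms. On the left of the board we have an amine nitrogen, N5, carrying three methyl groups, and C7 is the methyl carbon we will follow. Its partner is a chain of four heavy atoms: C8 and C1 stand in the middle, double-bonded to each other, and each of them carries an imino nitrogen with one hydrogen on it.

We write the step out in full: `C[N:5](C)[CH3:7].N=[C:8]=[C:1]=N>>[H]/N=[C:8](/[C:1](=N\[H])[CH3:7])[N:5](C)C`. Reading across, C8 keeps its imino nitrogen and picks up N5 with two methyl groups, while C1 keeps its imino nitrogen and picks up C7. So C7-C1 forms, N5-C8 forms, C7-N5 breaks, and C1-C8 drops to a single bond. The reacting atoms N5, C7, C1 and C8 make a ring of four atoms at the transition state.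

What would we say from the structures alone? The forecaster reasoned that the lone pair on N5 would attack C8 as the natural opening motion. It reasoned that the electrons pushed out of C1-C8 would flow onto C1. It thought the methyl group would then leave the positively charged N5 for C1. The forecaster argued that this methyl shift would be the costly event and would fix the height of the barrier. N5-C8 was thought to change ahead of C7-N5. The transition state should come late, with the methyl group in transit. The forecaster pictured two stages through one saddle: addition, then migration.

Now we walk the path from the reactant end. Barriers are counted from the complex of the two partners; unless something else is named they are given in electronic energy, in the gas phase, at B3LYP-D3(BJ)/def2-SVP. The charges are IAO charges and the bond orders are of Wiberg's kind, in the IAO basis. Our eyes go to C7-C1, N5-C8 and C7-N5. 25% into the stretch of the path in which the bonds change, the electronic energy at B3LYP-D3(BJ)/def2-SVP in the gas phase stands at 22.9 kcal/mol above the complex of the two partners; C7-C1 is 2.72 Å long (bond order 0.01), N5-C8 is 1.76 Å long (0.53), C7-N5 is 1.47 Å long (0.98).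

Do N5-C8 and C7-N5 change together or one after the other? The blind forecast that N5-C8 would change before C7-N5 along the path holds: along the path N5-C8 changes before C7-N5. In numbers, N5-C8 reaches half of its change at 28% of the stretch of the path in which the bonds change, and C7-N5 reaches half of its change at 59% of that stretch. And where does the third bond, C7-C1, stand? Along the path C7-C1 lags behind N5-C8, and C7-C1 reaches half of its change at 65% of the stretch of the path in which the bonds change.

Where on this stretch does the saddle lie? The transition state comes at 60% of that stretch. The blind forecast that the transition state would be late does not hold: judged by how far the bond changes have come at the transition state, 56% on average (under 40% early, over 60% late), the transition state is central; the per cent of the stretch says where it lies on the way, which is another measure. As for the form of the whole path, the blind forecast that the path would run in two stages holds: the path runs in two stages through a single transition state, with no minimum between them.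

How high is that saddle? The calculation arrives at a barrier of 54.9 kcal/mol in electronic energy above the complex of the two partners at ωB97M-V/def2-TZVP//B3LYP-D3(BJ)/def2-SVP in the gas phase. Beside that stands a barrier of 55.4 kcal/mol in electronic energy above the complex of the two partners at B3LYP-D3(BJ)/def2-SVP in the gas phase. The blind forecast of 34.0 kcal/mol for the barrier in electronic energy above the complex of the two partners at B3LYP-D3(BJ)/def2-SVP in the gas phase lies 21.4 kcal/mol under the calculated value.

We go on past the saddle and look once more at C7-C1, N5-C8 and C7-N5. 100% into the stretch of the path in which the bonds change, the electronic energy at B3LYP-D3(BJ)/def2-SVP in the gas phase stands at 28.7 kcal/mol below the complex of the two partners; C7-C1 is 1.64 Å long (bond order 0.98), N5-C8 is 1.40 Å long (1.01), C7-N5 is 2.57 Å long (0.01). At 100% of that stretch the path is not yet at its end: the energy there lies 26.9 kcal/mol above the minimum at the product end of the path. Overall the calculation has a reaction energy of -55.6 kcal/mol in electronic energy between the minima at the two ends of the path at B3LYP-D3(BJ)/def2-SVP in the gas phase.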